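A: The problem as set. Take the rearrangement `C[CH:2]([OH:6])[C:3]1(O)O[C:9]1=O>>C/[CH:2]=[C:3](\O)O[C:9](=O)[OH:6]`. How high is the barrier, and how long are C9-O6, C3-C9 and C2-O6 at the transition state? On the convention of the answer: barriers are counted from the reactant as the data set optimised it on its own; unless something else is named they are given in electronic energy, in the gas phase, at B3LYP-D3/TZVP. The energies are the RGD1 data set's own, at B3LYP-D3/TZVP; the set assigned the saddle point to this reaction with a trained classifier and reports no path followed from it at a DFT level; bond orders and charges are ours, at B3LYP-D3(BJ)/def2-SVP on the data set's geometries.

B: Read the structures for me.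

A: The reactant `C[CH:2]([OH:6])[C:3]1(O)O[C:9]1=O` holds a three-membered ring made of C3, an oxygen and C9. C9 also carries a doubly bonded oxygen, and C3 carries a hydroxyl group and the side-chain carbon C2. C2 bears a methyl group and the hydroxyl oxygen O6. In the product `C/C=C(\O)OC(=O)O` the ring is gone.

B: Which bonds change, then?

A: C9-O6 forms. C3-C9 breaks, and C2-O6 breaks. C3-C2 rises to a double bond. The reacting atoms C2, C3, C9 and O6 form a ring of four atoms at the transition state.

B: What would one say from the drawings alone?

A: The forecaster reasoned that opening the small ring would release energy, so that C3-C9 should be stretched a good deal at the saddle point. The forecaster thought that C9 would be strongly electrophilic, so that O6 could bind to it soon. The forecaster judged that giving up an ordinary alcohol carbon-oxygen bond would be costly, so that the barrier should stay appreciable despite the help from the ring.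

B: And the geometry of the saddle point?

A: The calculation gives C9-O6 at 1.62 Å and C3-C9 at 1.53 Å and C2-O6 at 1.99 Å at the transition state.

B: How does the forming bond compare with the guess?

A: On that distance, the forecast of 1.90 Å for C9-O6 came out 0.28 Å too long. On the ring bond, the forecast of 2.10 Å for C3-C9 came out 0.57 Å too long.

B: Lengths alone do not tell me what share of its change each bond has made. Are there bond orders?

A: There are; the bond orders are of Wiberg's kind, in the IAO basis and the charges are IAO charges, at B3LYP-D3(BJ)/def2-SVP on the data set's geometries. The calculation finds C9-O6 with a bond order of 0.62 at the transition state, C3-C9 with a bond order of 0.70 and C2-O6 with a bond order of 0.40.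

B: Put the two breaking bonds side by side.

A: The bond order of C3-C9 at the transition state, 0.70, is larger than that of C2-O6, 0.40. In shares of the change, C3-C9 has made 24% of its change in bond order at the transition state, and C2-O6 has made 59% of its change in bond order.

B: And the forming bond against the ring bond?

A: C9-O6 is further along than C3-C9 at the transition state. For the two bonds to O6, C2-O6 and C9-O6 are about equally far along at the transition state.

B: Where does the saddle point sit overall?

A: On average the three forming and breaking bonds stand at 46% of their change in bond order at the transition state, and the saddle point is central.

B: What about the carbon-carbon bond that is drawn double in the product?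

A: The calculation gives C3-C2 with a bond order of 1.12 at the transition state.

B: Now the energy. How high is it?

A: The calculation gives a barrier of 59.9 kcal/mol in electronic energy at B3LYP-D3/TZVP in the gas phase (above the reactant as the data set optimised it on its own).

B: And against the guess?

A: Here the blind forecast of 35.0 kcal/mol for the barrier in electronic energy at B3LYP-D3/TZVP in the gas phase (above the reactant as the data set optimised it on its own) came out 24.9 kcal/mol too low.

B: What of the two sides of the reaction?

A: The calculation gives a reaction energy of -28.0 kcal/mol in electronic energy at B3LYP-D3/TZVP in the gas phase (between the molecules of the two sides, each as the data set optimised it on its own).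

B: And the way back?

A: For the back reaction it gives an 87.9 kcal/mol reverse barrier in electronic energy at B3LYP-D3/TZVP in the gas phase (above the product as the data set optimised it on its own).

In short: a barrier of 59.9 kcal/mol in electronic energy at B3LYP-D3/TZVP in the gas phase (above the reactant as the data set optimised it on its own); C9-O6 at 1.62 Å and C3-C9 at 1.53 Å and C2-O6 at 1.99 Å at the transition state.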